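`FC(F)[C:2]1=[CH:7][C:9](=[O:1])[C:6](=[O:8])[O:10]1>>FC(F)[C:2]([CH:7]=[C:9]=[O:1])=[O:10].[C-:6]#[O+:8]`

`Br[C:2]1=[CH:7][C:9](=[O:1])[C:6](=[O:8])[O:10]1>>Br[C:2]([CH:7]=[C:9]=[O:1])=[O:10].[C-:6]#[O+:8]`

The two reactions drawn here belong to one class: read from left to right, each is a loss of carbon monoxide from a furan-2,3-dione to an alpha-oxoketene.

One change between the two drawings: the group on C2 is difluoromethyl in the difluoromethyl member and a bromine atom in the bromo member. Everything else is identical. Each reactant is a five-membered ring holding one oxygen and two adjacent carbonyl groups. Going round the ring: C2, C7, C9, C6, O10, back to C2. C2 and C7 share the ring's double bond, C7 carries the one hydrogen, O1 is the carbonyl oxygen on C9, and O8 is the carbonyl oxygen on C6.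

Same bond changes in both members: O10-C6 and C6-C9 break, and no new connection forms between atoms that were apart. C6 leaves the ring with O8 still on it, and C6-O8 rises to a triple bond. O10-C2 rises to a double bond, and C2 is now a carbonyl carbon. C7-C2 drops to a single bond. C9-C7 rises to a double bond, giving a ketene unit running C7, C9, O1.

Where the group sits: on C2, which keeps all three of its neighbours. C2 is next to O10, one end of the breaking O10-C6 bond. Products in each member: the open-chain alpha-oxoketene, carrying the group on C2, and carbon monoxide, made of C6 and O8.

The energies in both media rest on the geometries optimised in the gas phase; all barriers here are electronic energies from one level, B3LYP-D3(BJ)/def2-SVP; which barrier is the lower is said only for gaps over 1.0 kcal/mol; either member's barrier starts from the reactant at its lowest located minimum.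

In the gas phase the barrier is 23.9 kcal/mol for the difluoromethyl member and 17.2 kcal/mol for the bromo member; the gap is 6.7 kcal/mol, and the lower barrier is the bromo member's.

In a conductor-like polarizable continuum model of acetonitrile one finds a barrier of 26.8 kcal/mol for the difluoromethyl member and of 19.2 kcal/mol for the bromo member; between the two lies a gap of 7.6 kcal/mol, the bromo member being the lower.

Set against the gas phase, the conductor-like model of acetonitrile moves the difluoromethyl member's barrier by +2.9 kcal/mol and the bromo member's by +2.0 kcal/mol; with its sign, as the bromo member's barrier less the difluoromethyl member's, the gap reads -6.7 kcal/mol and then -7.6 kcal/mol: a move of 0.9 kcal/mol.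

Over 345 counted pairs, made of 238 reactions of this class, a gap moves by 0.4 kcal/mol in the median where a barrier moves by 3.0 kcal/mol (sizes alone), and by 0.9 kcal/mol or less in eight pairs of ten; 196 of the pairs have a gap that is called in the gas phase: in the conductor-like model of acetonitrile the order is kept in 183 of these, turned round in none and too close to call in 13; the count holds this pair too.

If a further pair of this class is in question, carry the gap over from the gas phase to the conductor-like model of acetonitrile unchanged and allow 0.9 kcal/mol, which covers eight cases of ten; a single barrier is another matter: its median move, 3.0 kcal/mol, is at least twice the gap's, 0.4 kcal/mol; none of these numbers says how accurate the continuum model is.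

With 0.9 kcal/mol, the move of this pair's gap lies within the 0.9 kcal/mol that eight of ten keep; the bromo member has the lower barrier in the gas phase and in the conductor-like model of acetonitrile alike: the order holds.

How often such an estimate holds was counted on some computed cases of the class; for further cases it may hold less often.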